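Start with what sits on the reacting atoms. In `C=CC[N+:7](=[CH2:2])[O-:9]` the carbon C2 is a bare methylene end, doubly bonded to N7; N7 carries the formal positive charge and an allyl group, and O9 carries the negative charge. In `[CH:8]#[C:4]C(C)C` the triple bond runs between C4, which bears an isopropyl group, and C8, which bears only hydrogen. To reach `C=CC[N:7]1[CH2:2][C:4](C(C)C)=[CH:8][O:9]1`, C2-C4 forms and O9-C8 forms. The reacting atoms C2, N7, O9, C8 and C4 make a ring of five atoms at the saddle point.

The forecaster reasoned that an alkyne with only an alkyl group would be poorly matched to the dipole, so that the climb should exceed that of an acetylene with an electron-poor triple bond. It reasoned that the isopropyl group on C4 would add some cost, and that the unsubstituted C2 should keep this cost small. For the reaction energy the forecaster argued that trading a triple bond and the double bond of the dipole for two new single bonds and a ring double bond should release plenty of energy. It thought that the new ring would cost little and that the weak N7-O9 link would simply be carried along.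

Now the convention: energies are given in electronic energy at ωB97M-V/def2-TZVP//B3LYP-D3(BJ)/def2-SVP in the gas phase, unless something else is named, and a barrier is counted from the separated molecules. For this saddle point the calculation gives a 14.6 kcal/mol barrier in electronic energy above the separated molecules at ωB97M-V/def2-TZVP//B3LYP-D3(BJ)/def2-SVP in the gas phase. On the height of the climb, the blind forecast of 14.0 kcal/mol for the barrier in electronic energy above the separated molecules at ωB97M-V/def2-TZVP//B3LYP-D3(BJ)/def2-SVP in the gas phase came out 0.6 kcal/mol too low, which counts as a hit. The blind forecast of -42.0 kcal/mol for the reaction energy in electronic energy between the separate, relaxed molecules of the two sides at ωB97M-V/def2-TZVP//B3LYP-D3(BJ)/def2-SVP in the gas phase came out 7.7 kcal/mol too high.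

Next comes the kind of energy. As to vibrations, going from electronic energy to electronic energy with zero-point energy at B3LYP-D3(BJ)/def2-SVP in the gas phase raises the barrier, counted from the separated molecules, by 1.2 kcal/mol. One step on, going from electronic energy to enthalpy at B3LYP-D3(BJ)/def2-SVP in the gas phase moves the barrier, counted from the separated molecules, by 0.7 kcal/mol, which counts as about the same. With the entropy term included, going from electronic energy to free energy (harmonic, 1 atm) at B3LYP-D3(BJ)/def2-SVP in the gas phase raises the barrier, counted from the separated molecules, by 13.8 kcal/mol. The treatment of low modes after Grimme lets the entropy of each vibration lie between that of a harmonic oscillator and that of a free rotor, closer to the rotor the softer the vibration, while zero-point energy and enthalpy stay harmonic. With that treatment and the other standard state the same saddle point shows a 27.3 kcal/mol barrier in free energy (low modes after Grimme, 1 M) above the separated molecules at ωB97M-V/def2-TZVP//B3LYP-D3(BJ)/def2-SVP in the gas phase.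

Last, the starting point of the count. The two partners can form a complex, and from there the computed climb is a 19.6 kcal/mol barrier in electronic energy above the complex of the two partners at ωB97M-V/def2-TZVP//B3LYP-D3(BJ)/def2-SVP in the gas phase.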